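`CC(=O)[N-:8]/[N+:9](C)=[N:7]/C.C/[CH:1]=[CH:6]/C>>CC(=O)[N:8]1[N:9](C)[N:7](C)[C@H:1](C)[C@H:6]1C`

`C/[N:7]=[N+:9](\C)[N-:8]C(=O)C(F)(F)F.C/[CH:1]=[CH:6]/C>>C[N:7]1[N:9](C)[N:8](C(=O)C(F)(F)F)[C@@H:6](C)[C@@H:1]1C`

As drawn, from left to right, either reaction is a 1,3-dipolar cycloaddition of an azimine to an alkene.

What stays the same in both: the alkene and the three-nitrogen backbone of the azimine. The alkene is a trans double bond between C1 and C6, each carbon carrying one methyl group and one hydrogen. The azimine is an open chain of three nitrogens with N9 in the middle. N9 carries a methyl group and the formal positive charge, N7 carries a methyl group and is drawn double-bonded to N9, and N8 carries the formal negative charge and the acyl group. Reacting ends: N7 and N8 on the azimine, C1 and C6 on the alkene. Two bonds form, N7-C1 and N8-C6. Nothing breaks outright: C1-C6 drops to a single bond, and N7-N9 drops to a single bond.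

The one change is the group on N8: an acetyl group in the acetyl member, a trifluoroacetyl group in the trifluoroacetyl member. Either way its carbonyl carbon is bonded straight to N8, an atom that gains a new bond. The varied atoms stand on the carbon beyond that: three hydrogens in one member, three fluorines in the other.

Products: each member gives a neutral five-membered ring of three nitrogens and two carbons. N7 and N9 still carry their methyl groups, N8 its acyl group, and C1 and C6 are now stereocentres, each with its methyl group.

At 1.0 kcal/mol or less a gap counts as too close to call; the numbers compared are electronic energies in the gas phase; no structure is optimised anew for either level: the geometries are those of B3LYP-D3(BJ)/def2-SVP; both members' barriers are counted from the separated molecules. At B3LYP-D3(BJ)/def2-SVP one finds a barrier of 7.9 kcal/mol for the acetyl member and of 5.7 kcal/mol for the trifluoroacetyl member; the trifluoroacetyl member's is the lower by 2.2 kcal/mol. At ωB97M-V/def2-TZVP the barrier is 15.4 kcal/mol for the acetyl member and 14.7 kcal/mol for the trifluoroacetyl member, a gap of 0.7 kcal/mol: too close to call. Set against B3LYP-D3(BJ)/def2-SVP, ωB97M-V/def2-TZVP moves the acetyl member's barrier by +7.5 kcal/mol and the trifluoroacetyl member's by +9.0 kcal/mol; with its sign, as the trifluoroacetyl member's barrier less the acetyl member's, the gap reads -2.2 kcal/mol and then -0.7 kcal/mol: a move of 1.5 kcal/mol. Over 189 counted pairs, made of 162 reactions of this class, a single barrier moves by a median of 7.7 kcal/mol, the gap of a pair by a median of 0.8 kcal/mol, signs left aside; eight of ten gaps keep within 1.4 kcal/mol; where the gap is called at B3LYP-D3(BJ)/def2-SVP, in 117 pairs, the order holds at ωB97M-V/def2-TZVP in 91, turns in none and is too close to call in 26; this pair is among those counted. For a further pair of this class, the gap at ωB97M-V/def2-TZVP is estimated as the gap at B3LYP-D3(BJ)/def2-SVP, plus or minus 1.4 kcal/mol in eight cases of ten; the barriers themselves move at least twice as far: 7.7 kcal/mol in the median against 0.8 kcal/mol; none of these numbers says how accurate either level is. Worked on this pair: a move of 1.5 kcal/mol, beyond the 1.4 kcal/mol that eight of ten keep; the pair's order, called at B3LYP-D3(BJ)/def2-SVP, comes too close to call at ωB97M-V/def2-TZVP.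

How often such an estimate holds was counted on some computed cases of the class; for further cases it may hold less often.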